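`C/[CH:9]=[CH:1]/[CH:5]=[CH2:2].N#C[C:7]#[C:8]C#N>>C[C@H:9]1[CH:1]=[CH:5][CH2:2][C:7](C#N)=[C:8]1C#N`

`CS(=O)(=O)/[CH:9]=[CH:1]/[CH:5]=[CH2:2].N#C[C:7]#[C:8]C#N>>CS(=O)(=O)[C@H:9]1[CH:1]=[CH:5][CH2:2][C:7](C#N)=[C:8]1C#N`

The two reactions drawn here belong to one class: read from left to right, each is a Diels-Alder reaction with an alkyne as the dienophile.

The single change between the two structures is the group on C9: the methyl member carries a methyl group there, the methylsulfonyl member a methylsulfonyl group, attached through its sulfur atom. Everything else is common to both reactions. Each diene is an open chain of four carbons, C9, C1, C5 and C2, with double bonds C1-C9 and C2-C5 joined by the single bond C5-C1; C2 is a methylene end. The partner in both is the same alkyne, whose triple bond C7-C8 bears one cyano group on each carbon. Two new bonds form, C2-C7 and C9-C8, and no bond breaks. C1-C9 drops to a single bond, C2-C5 drops to a single bond, C5-C1 rises to a double bond, and C7-C8 is a double bond in the product. The changed group stands directly on a reacting atom: C9 is one end of the new bond C9-C8. Each product is a ring of six carbon atoms in the order C9, C1, C5, C2, C7, C8, with double bonds C5-C1 and C7-C8, a cyano group on each of C7 and C8, and the methyl or methylsulfonyl group on C9, drawn as a stereocentre.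

Electronic energy and the level B3LYP-D3(BJ)/def2-SVP apply to every barrier here; two barriers that lie 1.0 kcal/mol or less apart count as too close to call; both media use one set of geometries, optimised in the gas phase; the two barriers have the same kind of zero: the separated molecules. The methyl member comes to a barrier of 8.7 kcal/mol in the gas phase, the methylsulfonyl member to one of 15.3 kcal/mol; the methyl member's is the lower by 6.6 kcal/mol. In a conductor-like polarizable continuum model of toluene, the methyl member has a barrier of 7.4 kcal/mol and the methylsulfonyl member one of 14.4 kcal/mol; the methyl member's is the lower by 7.0 kcal/mol. Between the gas phase and the conductor-like model of toluene the two barriers move by -1.3 kcal/mol (the methyl member) and -0.9 kcal/mol (the methylsulfonyl member); taken as the methylsulfonyl member's barrier less the methyl member's, the gap is +6.6 kcal/mol in the gas phase and +7.0 kcal/mol in the conductor-like model of toluene, a move of 0.4 kcal/mol. Over 66 counted pairs, made of 88 reactions of this class, by size, the median move is 0.6 kcal/mol for a barrier and 0.2 kcal/mol for a gap, and eight gaps of ten move by 0.4 kcal/mol or less; where the gap is called in the gas phase, in 43 pairs, the order holds in the conductor-like model of toluene in 42, turns in none and is too close to call in 1; this pair is one of those counted. Should a further pair of this class come up, the gap in the gas phase carries over to the conductor-like model of toluene as it is, within 0.4 kcal/mol in eight cases of ten; a single barrier is another matter: its median move, 0.6 kcal/mol, is at least twice the gap's, 0.2 kcal/mol; the 0.4 kcal/mol comes from the spread of the gaps' moves and says nothing of the error of the continuum model. Here the gap moves by 0.4 kcal/mol, which is within the allowance of 0.4 kcal/mol; the order of the two holds, with the methyl member the lower in the gas phase as in the conductor-like model of toluene.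

How often such an estimate holds was counted on some computed cases of the class; for further cases it may hold less often.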